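`FC(F)(F)[C:10]([CH:6]=[C:2]=[O:5])=[O:3].Cl[C:1]#[CH:8]>>FC(F)(F)[c:10]1[cH:6][c:2](=[O:5])[c:1](Cl)[cH:8][o:3]1`

`Cl[C:10]([CH:6]=[C:2]=[O:5])=[O:3].Cl[C:1]#[CH:8]>>Cl[c:10]1[cH:6][c:2](=[O:5])[c:1](Cl)[cH:8][o:3]1`

One class holds both reactions shown: taken from left to right as drawn, either one is a [4+2] cycloaddition of an alpha-oxoketene with an alkyne to a 4H-pyran-4-one.

One group is swapped between the two structures: C10 carries a trifluoromethyl group in the trifluoromethyl member and a chlorine atom in the chloro member. In each member the left-hand side holds two molecules. One is the alpha-oxoketene, with the carbonyl C10 and O3 joined to the ketene chain C6, C2, O5. The other is the alkyne, with C1 bearing chlorine and C8 bearing hydrogen. The right-hand side is one molecule, a six-membered ring with one oxygen atom in it. Going round, the ring runs O3, C10, C6, C2, C1, C8. The new bonds are the same for both members: O3-C8 forms and C2-C1 forms, and these two close the ring. As drawn, no two bonded atoms come apart; what goes is bond order. O3-C10 drops to a single bond, and C6-C2 drops to a single bond. C8-C1, a triple bond on the left, is a double bond on the right. C10-C6 rises to a double bond. The changed group sits directly on an atom whose bonds change, on both sides: on the carbonyl carbon at the left, and at the right on the ring carbon next to O3, the oxygen of the new bond O3-C8.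

Only the kind of energy changes; level and medium stay B3LYP-D3(BJ)/def2-SVP and the gas phase; the same structures, optimised at B3LYP-D3(BJ)/def2-SVP, are used for both kinds of energy, and the harmonic frequencies come from that level; a reaction energy is, for both members, the difference between the separate, relaxed molecules of the two sides, left-hand side subtracted from right-hand side; lower means further towards the negative; at 1.0 kcal/mol or less apart, two reaction energies are too close to call; free energy is meant at 298.15 K, with each molecule as an ideal gas at 1 atm; both reactions join two molecules into one; the entropy lost with the free motion of two molecules enters only the free energy, with a plus sign.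

In electronic energy the trifluoromethyl member shows a reaction energy of -65.8 kcal/mol, the chloro member one of -53.7 kcal/mol: a difference of 12.1 kcal/mol, and the trifluoromethyl member lies lower.

The trifluoromethyl member's reaction energy in free energy amounts to -47.6 kcal/mol, the chloro member's to -36.3 kcal/mol; the difference comes to 11.3 kcal/mol, and the lower value belongs to the trifluoromethyl member.

On paper, the chloro member's reaction forwards and the trifluoromethyl member's backwards add up to an exchange, whose energy is the chloro member's reaction energy less the trifluoromethyl member's.

The trifluoromethyl member's reaction energy shifts by +18.2 kcal/mol between electronic energy and free energy; the chloro member's shifts by +17.4 kcal/mol; the difference was +12.1 kcal/mol and becomes +11.3 kcal/mol: a change of 0.8 kcal/mol.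

For this class the count runs over 333 pairs, which draw on 229 reactions: a pair's difference changes by a median of 0.5 kcal/mol, against 18.8 kcal/mol for a reaction energy alone, both as sizes; in eight pairs out of ten the change is 1.1 kcal/mol or less; 217 pairs can be ranked in electronic energy, and in free energy the ranking is unchanged in 201, reversed in none and lost, as too close, in 16; that count includes this pair.

If the pair is a new one of this class, carry the difference in electronic energy over unchanged; eight times out of ten the difference in free energy lies within 1.1 kcal/mol of that; in 201 of the 217 ranked pairs the lower member stays the same; one reaction energy alone shifts by 18.8 kcal/mol in the median, at least double the 0.5 kcal/mol of a difference; agreement between the two settings is counted; the accuracy of the harmonic treatment is a separate matter.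

This pair: a change of 0.8 kcal/mol in the difference, within the 1.1 kcal/mol that covers eight pairs in ten; and the trifluoromethyl member keeps the lower reaction energy from electronic energy to free energy.

How often such an estimate holds was counted on some computed cases of the class; for further cases it may hold less often.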